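What the forecaster could see was the drawn structures, the bonds that change, the level and the medium; what it could not see was any number of the calculation. The step as drawn is `COC(=O)C[C@@:5]1(C(F)(F)F)[CH2:6][C:3](=O)[O:8]1>>COC(=O)C[C:5](C(F)(F)F)=[CH2:6].O=[C:3]=[O:8]`. The step drawn here, read from left to right, is a loss of carbon dioxide from a beta-lactone ([2+2] cycloreversion to an alkene). The lactone in the drawing has a four-membered ring. C5 bears the trifluoromethyl group and a methylene that carries the methyl ester. C6 is the ring methylene that joins C5 to the carbonyl carbon C3, and O8 links C3 back to C5. C6-C3 and C5-O8 break in this step, C6-C5 rises to a double bond, and O8-C3 rises to a double bond.

The forecaster reasoned that both ring bonds would break in one concerted event. It reasoned that O8 could take negative charge into the leaving fragment, while C5 would develop some positive character. A tertiary C5 should favor that polarization, but the trifluoromethyl group on it should disfavor positive charge there. The net effect should be a somewhat asynchronous transition state, with C5-O8 the longer ring bond and C6-C3 just under it. The forecaster judged that the orbital situation of a four-center fragmentation would govern the barrier, and that the substituents would leave it close to that of the unsubstituted lactone. The forecaster concluded that the transition state would be central, since both bonds would be partly broken and the alkene and carbon dioxide geometries would still be unformed. The forecaster also guessed a figure for the barrier and for each breaking distance.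

Three questions stand open at this point: how high the climb is, how long the two breaking bonds are at its top, and what the structure there looks like. Unless something else is named, an energy here is a free energy (harmonic, 1 atm) at ωB97X-D/def2-TZVP on geometries from B3LYP-D3(BJ)/def2-SVP in the gas phase, and a barrier is counted from the reactant at its lowest located minimum. The energy of the whole step comes out as a -23.9 kcal/mol reaction energy in free energy (harmonic, 1 atm) between the separate, relaxed molecules of the two sides at ωB97X-D/def2-TZVP//B3LYP-D3(BJ)/def2-SVP in the gas phase. For the climb, the calculation gives a 43.5 kcal/mol barrier in free energy (harmonic, 1 atm) above the reactant at its lowest located minimum at ωB97X-D/def2-TZVP//B3LYP-D3(BJ)/def2-SVP in the gas phase. The blind forecast of 41.0 kcal/mol for the barrier in free energy (harmonic, 1 atm) above the reactant at its lowest located minimum at ωB97X-D/def2-TZVP//B3LYP-D3(BJ)/def2-SVP in the gas phase came out 2.5 kcal/mol too low.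

The optimised saddle point has a single imaginary frequency of 855i cm-1. Along the path, the calculation has a C6-C3 distance of 1.52 Å at the reactant end of the path and then a C6-C3 distance of 1.81 Å at the transition state. The forecast of 1.95 Å for C6-C3 came out 0.14 Å too long, which counts as a hit. The ring's other breaking bond shows a C5-O8 distance of 1.46 Å at the reactant end of the path and then a C5-O8 distance of 2.12 Å at the transition state. The forecast of 2.05 Å for C5-O8 came out 0.07 Å too short, which counts as a hit. In the motion across the top, C6-C3 makes up 72% of the stretching of the two breaking bonds in the imaginary mode, and C5-O8 makes up 28% of the stretching of the two breaking bonds in the imaginary mode.

The look of that structure is a matter of electrons as well as distances. By bond order is meant the Wiberg bond order in the IAO basis, by charge the IAO charge, at B3LYP-D3(BJ)/def2-SVP. The two breaking bonds stand at a C6-C3 bond order of 0.53 at the transition state and a C5-O8 bond order of 0.21. The two remaining bonds of the list stand at a C6-C5 bond order of 1.28 and an O8-C3 bond order of 1.45. Measured along the way to the other side, C6-C3 has covered 45% of the way to its product bond order, and C5-O8 has covered 77% of the way to its product bond order. The two breaking bonds have made 61% of their change in bond order on average. The blind forecast that the transition state would be central does not hold: the transition state is late.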